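Consider `CCO/[CH:1]=[CH:2]/[CH2:4][B:9](Cl)Cl>>CCO[C@@H:1]([CH:2]=[CH2:4])[B:9](Cl)Cl`, the ethoxy member, and `N#CC/[CH:1]=[CH:2]/[CH2:4][B:9](Cl)Cl>>N#CC[C@H:1]([CH:2]=[CH2:4])[B:9](Cl)Cl`, the cyanomethyl member.

One class holds both reactions shown: taken from left to right as drawn, either one is a 1,3-borotropic shift of an allylboron compound.

The single change between the two structures is the group on C1: an ethoxy group, bonded through its oxygen, in the ethoxy member, and a cyanomethyl group, bonded through its methylene carbon, in the cyanomethyl member. On the left-hand side of each reaction stands an allylboron compound, with boron B9, bearing two chlorine atoms, on the methylene carbon C4, and a double bond between C2 and C1. On the right-hand side stands its isomer, with B9 on C1 and a terminal vinyl unit of C2 and C4. The right-hand side has the new bond B9-C1; B9-C4 is lost. C2-C1 drops to a single bond, and C4-C2 rises to a double bond. In both members the changed group sits directly on C1, an atom whose bonds change: at one end of the double bond on the left-hand side, and on the carbon that bears B9 on the right-hand side.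

The four reaction energies are electronic energies, computed for the gas phase; right-hand side less left-hand side, taken between the reactant and the product, each at its lowest located minimum: that is either member's reaction energy; two reaction energies within 1.0 kcal/mol of each other are too close to call; otherwise the more negative one is named as the lower; reactants and products keep the structures optimised at B3LYP-D3(BJ)/def2-SVP, at whichever level their energy is computed.

At M06-2X/def2-TZVP, 9.8 kcal/mol is computed as the reaction energy of the ethoxy member, 2.2 kcal/mol as that of the cyanomethyl member; the cyanomethyl member's reaction energy is the lower of the two, by 7.6 kcal/mol.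

The ethoxy member has a reaction energy of 9.4 kcal/mol at ωB97M-V/def2-TZVP, the cyanomethyl member one of 2.2 kcal/mol; the difference comes to 7.2 kcal/mol, and the lower value belongs to the cyanomethyl member.

On paper, the cyanomethyl member's reaction forwards and the ethoxy member's backwards add up to an exchange, whose energy is the cyanomethyl member's reaction energy less the ethoxy member's.

Between M06-2X/def2-TZVP and ωB97M-V/def2-TZVP the shifts in reaction energy are -0.4 kcal/mol for the ethoxy member, 0.0 kcal/mol for the cyanomethyl member; the difference reads -7.6 kcal/mol at M06-2X/def2-TZVP and -7.2 kcal/mol at ωB97M-V/def2-TZVP and so changes by 0.4 kcal/mol.

In this class, where 130 pairs of 95 reactions are counted, signs aside, the median is 0.4 kcal/mol for a reaction energy's shift and 0.6 kcal/mol for a difference's change, and 1.0 kcal/mol bounds the change in eight pairs out of ten; for the 99 pairs that can be ranked at M06-2X/def2-TZVP, the ranking at ωB97M-V/def2-TZVP is the same in 95, reversed in none and too close to call in 4; this pair is one of the pairs counted for the class.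

If a further pair from the class is to be judged, the difference at ωB97M-V/def2-TZVP can be put equal to the one at M06-2X/def2-TZVP, a rule that is off by 1.0 kcal/mol or less eight times out of ten; in 95 of the 99 ranked pairs the lower member stays the same; here the difference is no steadier than a single reaction energy, whose median shift is 0.4 kcal/mol against 0.6 kcal/mol; agreement between the two settings is counted; the accuracy of either level is a separate matter.

This pair's own difference changes by 0.4 kcal/mol between the two settings, within the rule's 1.0 kcal/mol; and the cyanomethyl member keeps the lower reaction energy from M06-2X/def2-TZVP to ωB97M-V/def2-TZVP.

How often such an estimate holds was counted on some computed cases of the class; for further cases it may hold less often.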